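`C[C:4](=[CH2:9])[CH2:5][O:6][S@:3](=O)c1ccc([N+](=O)[O-])cc1`

A: The reacting atoms S3, O6, C5, C4 and C9 form a ring of five atoms at the transition state of `C[C:4](=[CH2:9])[CH2:5][O:6][S@:3](=O)c1ccc([N+](=O)[O-])cc1>>C[C:4]([CH2:9][S:3](=O)(c1ccc([N+](=O)[O-])cc1)=[O:6])=[CH2:5]`.

B: Which bonds change around that ring?

A: C9-S3 forms and C5-O6 breaks. C9-C4 drops to a single bond, while C4-C5 and O6-S3 each rise to a double bond. The atom S3 ends up joined to C9, and O6 ends up joined to S3 alone.

B: And the second reaction in the pair?

A: Set `[CH2:9]=[C:4](C)[CH2:5][O:6][S@:3](=O)c1ccc([N+](=O)[O-])cc1`, the 4-nitrophenyl member, beside `[CH2:9]=[C:4](C)[CH2:5][O:6][S@:3](=O)c1cccc(OC)c1`, the 3-methoxyphenyl member. The one change is the aromatic group on S3. Everything from O6 through C5 and C4 to C9 is drawn alike in both, and C4 carries its methyl group in both. The changed group stands directly on S3, an atom that gains a bond in this step.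

B: Then three things are open. How high is the barrier in each member? Does the change at S3 reach C9-S3 at the transition state? And does it reach C5-O6, one atom further off?

A: Start with the barrier. Unless something else is named, an energy here is an electronic energy at ωB97M-V/def2-TZVP on geometries from B3LYP-D3(BJ)/def2-SVP in the gas phase and a barrier is counted from the reactant at its lowest located minimum. In the calculation, going from the 4-nitrophenyl member to the 3-methoxyphenyl member raises the barrier in electronic energy above the reactant at its lowest located minimum at ωB97M-V/def2-TZVP//B3LYP-D3(BJ)/def2-SVP in the gas phase by 1.6 kcal/mol, from 37.5 kcal/mol to 39.1 kcal/mol.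

B: Now the two transition states. The group stands on S3. The next bond to ask about is C9-S3. By bond order is meant the Wiberg bond order in the IAO basis, by charge the IAO charge, at B3LYP-D3(BJ)/def2-SVP. What of C9-S3, and of the charges on the atoms at both ends of the two drawn bonds?

A: For those, the two members are about the same in the C9-S3 distance, the charge on C9, the charge on C5, the charge on O6 and the charge on S3, all at the transition state.

B: That leaves the length of C5-O6. What do the optimised structures have there?

A: They have C5-O6 at 2.09 Å at the transition state of the 4-nitrophenyl member and C5-O6 at 2.06 Å at the transition state of the 3-methoxyphenyl member.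

B: Which of the two drawn bonds has come further in each member?

A: At the transition state of the 4-nitrophenyl member, C5-O6 is further along than C9-S3. And at the transition state of the 3-methoxyphenyl member, C5-O6 is further along than C9-S3.

B: Where on the path does the saddle point stand?

A: On that question, the transition state is central in both members.

B: And the end of the step, `C=C(C)CS(=O)(=O)c1ccc([N+](=O)[O-])cc1` and `C=C(C)CS(=O)(=O)c1cccc(OC)c1`?

A: The calculation has it that the reaction energy in electronic energy between the reactant and the product, each at its lowest located minimum at ωB97M-V/def2-TZVP//B3LYP-D3(BJ)/def2-SVP in the gas phase for the 4-nitrophenyl member, -10.2 kcal/mol, and that for the 3-methoxyphenyl member, -10.8 kcal/mol, are about the same.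

B: What do the barriers look like from the geometry optimisation itself?

A: From the optimisation, the barrier in electronic energy above the reactant at its lowest located minimum at B3LYP-D3(BJ)/def2-SVP in the gas phase for the 3-methoxyphenyl member, 37.5 kcal/mol, is higher than that for the 4-nitrophenyl member, 36.0 kcal/mol.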